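The bonds we have to make are both in this drawing, `C[N:7]=[N+:4]=[N-:9].Clc1cccc(C[C:8]#[CH:2])c1>>C[n:7]1[n:4][n:9][c:8](Cc2cccc(Cl)c2)[cH:2]1`: N7-C2 and N9-C8. Let us read the board slowly. On the left, N7 carries the methyl group and is joined to N4, and N4 is joined to N9, the terminal nitrogen of the chain. In the other molecule, C2 and C8 are held by a triple bond; C2 carries a hydrogen, and C8 carries the methylene group that leads to the chlorinated benzene ring. We look for a bond to break and, as drawn, find none: N7-N4, N4-N9 and C2-C8 stay as links on the right, where the two new bonds close a ring of five atoms.

The step drawn here, read from left to right, is a 1,3-dipolar cycloaddition of an azide to an alkyne.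

Our structures come from B3LYP-D3(BJ)/def2-SVP: the saddle point and the minima on both sides were optimised there, and every other level we bring in is a single point on those geometries. At the saddle point the reacting atoms N7, N4, N9, C8 and C2 form a ring of five atoms. Three questions go up on the board. How high does this saddle point stand above the separated molecules? How far does that height differ from one level to another? And where does the ring product lie relative to the starting molecules?

The setting, unless another is named: electronic energy, B3LYP-D3(BJ)/def2-SVP, the gas phase, with a barrier measured from the separated molecules. At the top of the board goes a 14.2 kcal/mol barrier above the separated molecules, in electronic energy at B3LYP-D3(BJ)/def2-SVP in the gas phase. Beside it we put a level in the same basis set, and the saddle point there carries a 19.2 kcal/mol barrier above the separated molecules, in electronic energy at B3LYP/def2-SVP//B3LYP-D3(BJ)/def2-SVP in the gas phase. Two columns remain, and these two levels share a basis set that differs from the one so far. In the first of them we write a 19.8 kcal/mol barrier above the separated molecules, in electronic energy at ωB97M-V/def2-TZVP//B3LYP-D3(BJ)/def2-SVP in the gas phase. The second column holds a 22.0 kcal/mol barrier above the separated molecules, in electronic energy at ωB97X-D/def2-TZVP//B3LYP-D3(BJ)/def2-SVP in the gas phase.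

Now the other end of the path, the ring product against the two starting molecules. This second list opens with a -76.3 kcal/mol reaction energy between the separate, relaxed molecules of the two sides, in electronic energy at B3LYP-D3(BJ)/def2-SVP in the gas phase. Beside it stands a -71.0 kcal/mol reaction energy between the separate, relaxed molecules of the two sides, in electronic energy at B3LYP/def2-SVP//B3LYP-D3(BJ)/def2-SVP in the gas phase. The next column holds a -76.1 kcal/mol reaction energy between the separate, relaxed molecules of the two sides, in electronic energy at ωB97M-V/def2-TZVP//B3LYP-D3(BJ)/def2-SVP in the gas phase. The last column holds a -75.2 kcal/mol reaction energy between the separate, relaxed molecules of the two sides, in electronic energy at ωB97X-D/def2-TZVP//B3LYP-D3(BJ)/def2-SVP in the gas phase.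

Back to the saddle point, and to the gaps between the columns. We draw an arrow from the top of the barrier list to each of the other levels, taking them in the order we wrote them. Going from B3LYP-D3(BJ)/def2-SVP to B3LYP/def2-SVP//B3LYP-D3(BJ)/def2-SVP, in electronic energy in the gas phase, raises the barrier, counted from the separated molecules, by 5.0 kcal/mol. Along the second arrow, going from B3LYP-D3(BJ)/def2-SVP to ωB97M-V/def2-TZVP//B3LYP-D3(BJ)/def2-SVP, in electronic energy in the gas phase, raises the barrier, counted from the separated molecules, by 5.6 kcal/mol. Along the third arrow, going from B3LYP-D3(BJ)/def2-SVP to ωB97X-D/def2-TZVP//B3LYP-D3(BJ)/def2-SVP, in electronic energy in the gas phase, raises the barrier, counted from the separated molecules, by 7.8 kcal/mol.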